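Question: follow the displacement `[SH-:6].C1CC1[CH2:5][Br:4]>>C1CC1[CH2:5][SH:6].[Br-:4]` along its computed path and say where the transition state lies, what its barrier is, and what the calculation finds for the two changing bonds there.

At the reactant end nothing has changed yet. The anion `[SH-:6]` carries a formal negative charge on S6 and holds one hydrogen. Its partner `[Br:4][CH2:5]C1CC1` is a three-membered carbon ring with one exocyclic methylene carbon, C5, and that carbon holds the bromine Br4. Comparing the two sides of the equation, the ring and its link to C5 are the same in the thiol `[SH:6][CH2:5]C1CC1`, and the bromine leaves as `[Br-:4]`, which now carries the negative charge. Two bonds change and both involve C5. The bond S6-C5 forms. The bond C5-Br4 breaks. The ring carbons keep all their drawn bonds.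

The structures leave several things open. Does the exchange at C5 run in one go or with a stop on the way? Where on the path does the energy reach its top? Which of the two bonds has come further at that top? How high is the top?

Two conventions are needed to read what comes next. For the bonds, bond orders are Wiberg bond orders in the IAO basis. For the energies, the level is B3LYP-D3(BJ)/ma-def2-SVP (with p functions on hydrogen) in a conductor-like polarizable continuum model of acetonitrile and the energies are given in electronic energy, unless something else is named; a barrier is counted from the complex of the two partners; the geometries were optimised in that medium too.

On the shape of the path, the path has a single stage. As for the position of the top, the transition state lies at 39% of the stretch of the path in which the bonds change. By the standard of bond change, judged by how far the bond changes have come, the transition state is early. On the question of the two bonds, at the transition state, S6-C5 is less advanced than C5-Br4.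

The thing to look at beyond the top is the carbon C5 with sulfur on one side and bromine on the other, and the two distances from it. In the calculation, at 51% of the stretch of the path in which the bonds change the electronic energy at B3LYP-D3(BJ)/ma-def2-SVP (with p functions on hydrogen) in a conductor-like polarizable continuum model of acetonitrile is 9.2 kcal/mol above the complex of the two partners, with S6-C5 at 2.73 Å (bond order 0.40), C5-Br4 at 2.66 Å (0.30).

Each bond also has a mark of its own on the path. For the bond to bromine, C5-Br4 is half changed at 38% of the stretch of the path in which the bonds change. For the bond to sulfur, S6-C5 is half changed at 58% of that stretch.

What remains to look at is the product end, where the thiol is being completed and the bromide is moving off. The questions there are how close S6 is to C5, what is left between C5 and Br4, and where the energy lies relative to the start. The computed path shows that at 99% of the stretch of the path in which the bonds change the electronic energy at B3LYP-D3(BJ)/ma-def2-SVP (with p functions on hydrogen) in a conductor-like polarizable continuum model of acetonitrile is 12.1 kcal/mol below the complex of the two partners, with S6-C5 at 2.08 Å (bond order 0.90), C5-Br4 at 3.14 Å (0.03).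

Now comes the height of the top. On the path's own surface the optimised saddle point corresponds to a barrier of 10.2 kcal/mol in electronic energy above the complex of the two partners at B3LYP-D3(BJ)/ma-def2-SVP (with p functions on hydrogen) in a conductor-like polarizable continuum model of acetonitrile. A single-point energy on the same geometries yields a barrier of 14.9 kcal/mol in electronic energy above the complex of the two partners at ωB97M-V/def2-TZVP//B3LYP-D3(BJ)/ma-def2-SVP (with p functions on hydrogen) in a conductor-like polarizable continuum model of acetonitrile.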